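Which groups sit on or next to the reacting atoms of `C[C:7]1=[N+:8]([O-:4])CCC1.FC(F)(F)[N:2]=[CH2:6]>>C[C@@:7]12CCC[N:8]1[O:4][N:2](C(F)(F)F)[CH2:6]2`? C7 carries a methyl group and lies in a five-membered ring with N8, the only heteroatom of that ring. N8 bears O4, with a formal positive charge on N8 and a formal negative charge on O4. In the other molecule, N2 carries a trifluoromethyl group, and C6 is a methylene end, double-bonded to N2.

As drawn, from left to right, this step is a 1,3-dipolar cycloaddition of a nitrone to an imine. This way round is one of two ways in which these two partners could add; calculation alone does not settle which way such partners take in an experiment.

Which bonds does the drawing change? Two bonds form: C7-C6 and O4-N2. C7-N8 drops to a single bond, and C6-N2 drops to a single bond.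

What does the product carry? In `C[C@@:7]12CCC[N:8]1[O:4][N:2](C(F)(F)F)[CH2:6]2` no atom bears a formal charge, C7 is a stereocentre that holds the methyl group, and the two rings share C7-N8.

What shape has the transition state? At the saddle point the reacting atoms form a ring of five atoms. The shape is endo, with the trifluoromethyl group on N2 pointing to the side of N8, the dipole's middle atom.

Every barrier is taken from the separated molecules; a solvent model enters by single points alone, on the geometries optimised in the gas phase; all barriers rest on electronic energies from B3LYP-D3(BJ)/def2-SVP.

This step has a barrier of 10.0 kcal/mol in the gas phase and one of 10.6 kcal/mol in a conductor-like polarizable continuum model of toluene; the shift with the change of medium is +0.6 kcal/mol.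

Across the 63 steps counted in this class, the shift of the barrier has +1.9 kcal/mol as its median and +1.2 kcal/mol to +2.5 kcal/mol as the span of eight in ten; this step, itself not counted, lies below that span; most steps with a note of their own were left out of such counts, and so was this one.

With a further step of the class in view, add 1.9 kcal/mol to the value in the gas phase, and the result estimates that step's barrier in the conductor-like model of toluene; that estimate has a margin of 0.7 kcal/mol, the span's greatest distance from the median; the margin is as wide as the shift scatters in the class and says nothing of a model's accuracy.

Carried out on this step, the rule gives 10.0 kcal/mol plus 1.9 kcal/mol, that is 11.9 kcal/mol; the calculation in the conductor-like model of toluene gives 10.6 kcal/mol; the two lie 1.3 kcal/mol apart, outside the margin; without the 1.9 kcal/mol of the rule the gap is 0.6 kcal/mol, the smaller of the two: here the 1.9 kcal/mol takes the estimate further off.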